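My notes list several barriers for one saddle point, so which number is the barrier of this step?

Start with the bonds that have to be made and broken in `CO[B:7](OC)[CH2:5]/[CH:2]=[CH:4]/Oc1ccccc1>>CO[B:7](OC)[C@@H:4](Oc1ccccc1)[CH:2]=[CH2:5]`: B7-C4 forms and B7-C5 breaks. As drawn, from left to right, this step is a 1,3-borotropic shift of an allylboron compound. Read the two ends slowly. On the left, B7 carries two methoxy groups and is bonded to the methylene carbon C5, which is joined to C2, while C4 bears the phenoxy group. On the right, B7 and the phenoxy group share C4. C5-C2 rises to a double bond, and C2-C4 drops to a single bond.

One saddle point lies between these two minima, and your question divides into several. How high is it above the reactant? What happens to that height when the kind of energy changes? What happens when another level of theory is applied to the same geometries? Does a continuum solvent move it? And where does the step end?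

We need a convention before any number: barriers are counted from the reactant at its lowest located minimum; unless something else is named they are given in electronic energy, in the gas phase, at ωB97M-V/def2-TZVP//B3LYP-D3(BJ)/def2-SVP. On that footing the calculation finds a barrier of 41.6 kcal/mol in electronic energy above the reactant at its lowest located minimum at ωB97M-V/def2-TZVP//B3LYP-D3(BJ)/def2-SVP in the gas phase. That is your reference number, and the other kinds of energy stand beside it.

The zero-point correction brings a barrier of 40.7 kcal/mol in electronic energy with zero-point energy above the reactant at its lowest located minimum at ωB97M-V/def2-TZVP//B3LYP-D3(BJ)/def2-SVP in the gas phase. For enthalpy, the optimised structures yield a barrier of 40.0 kcal/mol in enthalpy above the reactant at its lowest located minimum at ωB97M-V/def2-TZVP//B3LYP-D3(BJ)/def2-SVP in the gas phase.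

The activation term that governs a rate is the work it takes to bring the reactant to the transition state at fixed temperature and pressure. The first figure of this kind is a barrier of 43.4 kcal/mol in free energy (harmonic, 1 atm) above the reactant at its lowest located minimum at ωB97M-V/def2-TZVP//B3LYP-D3(BJ)/def2-SVP in the gas phase. Changing the treatment of the low modes brings a barrier of 42.1 kcal/mol in free energy (low modes after Grimme, 1 atm) above the reactant at its lowest located minimum at ωB97M-V/def2-TZVP//B3LYP-D3(BJ)/def2-SVP in the gas phase. Next is the standard state. The harmonic treatment now yields a barrier of 43.4 kcal/mol in free energy (harmonic, 1 M) above the reactant at its lowest located minimum at ωB97M-V/def2-TZVP//B3LYP-D3(BJ)/def2-SVP in the gas phase. The low-mode treatment yields a barrier of 42.1 kcal/mol in free energy (low modes after Grimme, 1 M) above the reactant at its lowest located minimum at ωB97M-V/def2-TZVP//B3LYP-D3(BJ)/def2-SVP in the gas phase.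

Now hold the structures still and change the method. With the saddle point and the minima on both sides kept as optimised at B3LYP-D3(BJ)/def2-SVP, the barrier in electronic energy above the reactant at its lowest located minimum in the gas phase comes to 42.2 kcal/mol at B3LYP-D3(BJ)/def2-SVP, 43.2 kcal/mol at B3LYP-D3(BJ)/6-31G(d), 39.6 kcal/mol at M06-2X/6-311+G(d,p) and 41.6 kcal/mol at ωB97M-V/def2-TZVP. Set against the level of the geometries themselves, going from B3LYP-D3(BJ)/def2-SVP to B3LYP-D3(BJ)/6-31G(d)//B3LYP-D3(BJ)/def2-SVP, in electronic energy in the gas phase, moves the barrier, counted from the reactant at its lowest located minimum, by 1.0 kcal/mol, which counts as about the same. For the third functional on that list, going from B3LYP-D3(BJ)/def2-SVP to M06-2X/6-311+G(d,p)//B3LYP-D3(BJ)/def2-SVP, in electronic energy in the gas phase, lowers the barrier, counted from the reactant at its lowest located minimum, by 2.6 kcal/mol.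

Last, we surround the molecule with a continuum. Going from the gas phase to a conductor-like polarizable continuum model of acetonitrile at B3LYP-D3(BJ)/def2-SVP, in electronic energy, moves the barrier, counted from the reactant at its lowest located minimum, by 0.6 kcal/mol, which counts as about the same. Alongside it, going from the gas phase to the SMD (solvation model based on density) continuum model of acetonitrile at B3LYP-D3(BJ)/def2-SVP, in electronic energy, moves the barrier, counted from the reactant at its lowest located minimum, by 0.3 kcal/mol, which counts as about the same. The second solvent comes next: going from the gas phase to a conductor-like polarizable continuum model of toluene at B3LYP-D3(BJ)/def2-SVP, in electronic energy, moves the barrier, counted from the reactant at its lowest located minimum, by 0.3 kcal/mol, which counts as about the same. And alongside that, going from the gas phase to the SMD (solvation model based on density) continuum model of toluene at B3LYP-D3(BJ)/def2-SVP, in electronic energy, moves the barrier, counted from the reactant at its lowest located minimum, by 0.2 kcal/mol, which counts as about the same.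

Where does the step lead? The step shows a reaction energy of 3.2 kcal/mol in electronic energy between the minima at the two ends of the path at B3LYP-D3(BJ)/def2-SVP in the gas phase. The step has a reaction energy of 3.1 kcal/mol in electronic energy between the minima at the two ends of the path at ωB97M-V/def2-TZVP//B3LYP-D3(BJ)/def2-SVP in the gas phase.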